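`c1ccc(O[C:7](/[CH:3]=[CH:9]\[CH:4]=[CH2:8])=[CH2:5])cc1>>c1ccc(O[C:7]2=[CH:3][CH:9]=[CH:4][CH2:8][CH2:5]2)cc1`

`Oc1ccc([C:7](/[CH:3]=[CH:9]\[CH:4]=[CH2:8])=[CH2:5])cc1>>Oc1ccc([C:7]2=[CH:3][CH:9]=[CH:4][CH2:8][CH2:5]2)cc1`

The two reactions drawn here belong to one class: read from left to right, each is a 6 pi electrocyclic ring closure.

Both reactions share one open carbon chain, running C5, C7, C3, C9, C4, C8 and drawn with alternating double and single bonds. Across the central double bond, between C3 and C9, C7 and C4 stand cis. Each reactant is thus a conjugated triene, with the methylene carbons C5 and C8 at the ends of the chain. In both reactions the new bond C8-C5 forms and closes the ring, and no bond breaks. C7-C5 drops to a single bond. C9-C3 drops to a single bond. C8-C4 drops to a single bond. C3-C7 rises to a double bond. C4-C9 rises to a double bond. The one group that is changed stands on C7, which is itself a reacting atom and lies next to C5, one end of the new bond. In the phenoxy member, an oxygen atom links C7 to an unsubstituted benzene ring. In the 4-hydroxyphenyl member, C7 is bonded directly to a carbon of a benzene ring that carries a hydroxyl group at the para position. Each product is a six-membered carbon ring with two conjugated double bonds. The changed group stays on C7 in the ring, now doubly bonded to C3.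

One set of geometries, from B3LYP-D3(BJ)/def2-SVP, serves both levels; at 1.0 kcal/mol or less a gap counts as too close to call; the kind of energy and the medium stay the same throughout: electronic energy, in the gas phase; the zero of both barriers is the reactant at its lowest located minimum. The phenoxy member's barrier stands at 26.9 kcal/mol and the 4-hydroxyphenyl member's at 23.9 kcal/mol at B3LYP-D3(BJ)/def2-SVP; between the two lies a gap of 3.0 kcal/mol, the 4-hydroxyphenyl member being the lower. At ωB97M-V/def2-TZVP, the phenoxy member has a barrier of 29.3 kcal/mol and the 4-hydroxyphenyl member one of 27.0 kcal/mol: the two lie 2.3 kcal/mol apart, and the 4-hydroxyphenyl member has the lower barrier. Set against B3LYP-D3(BJ)/def2-SVP, ωB97M-V/def2-TZVP moves the phenoxy member's barrier by +2.4 kcal/mol and the 4-hydroxyphenyl member's by +3.1 kcal/mol; taken as the 4-hydroxyphenyl member's barrier less the phenoxy member's, the gap is -3.0 kcal/mol at B3LYP-D3(BJ)/def2-SVP and -2.3 kcal/mol at ωB97M-V/def2-TZVP, a move of 0.7 kcal/mol. Across 108 counted pairs of 88 reactions in this class, by size, the median move is 2.4 kcal/mol for a barrier and 0.7 kcal/mol for a gap, and eight gaps of ten move by 1.4 kcal/mol or less; among the 74 pairs with a called gap at B3LYP-D3(BJ)/def2-SVP the order is the same at ωB97M-V/def2-TZVP for 47, the other way round for none and too close to call for 27; the count holds this pair too. With a further pair of the class in view, the gap at ωB97M-V/def2-TZVP is estimated as the gap at B3LYP-D3(BJ)/def2-SVP, plus or minus 1.4 kcal/mol in eight cases of ten; against a gap's 0.7 kcal/mol, a barrier's own median move is 2.4 kcal/mol: twice as much or more; these numbers are on the change of level alone, not on how true either level is. The gap of this pair moves by 0.7 kcal/mol, which lies within the 1.4 kcal/mol of eight in ten; the order of the two holds, with the 4-hydroxyphenyl member the lower at B3LYP-D3(BJ)/def2-SVP as at ωB97M-V/def2-TZVP.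

How often such an estimate holds was counted on some computed cases of the class; for further cases it may hold less often.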